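How far apart do two kinds of calculation on one set of geometries put the barrier of the step `C=[C-:7][N@H+:4](C(C)(C)N)[CH:5]=C>>C=[C:7]([CH:5]=C)[NH:4]C(C)(C)N`, and what is to be allowed for on a next step of its class? This step is classed by the bonds that change in it: a carbon-carbon bond forms and a carbon-nitrogen bond breaks; the other members are steps that start from one molecule, taken from a public data set and computed anew, that share this pattern. Of a structure only the changing bonds, and which of them have an atom in common, decide on membership; 10 non-hydrogen atoms is the largest member's size.

At the reacting atoms the drawing of `C=[C-:7][N@H+:4](C(C)(C)N)[CH:5]=C` shows three neighbouring centres in a chain. C7 carries the negative formal charge, has a double bond to a terminal methylene and a single bond to N4. N4 stands in the middle and carries the positive formal charge; its four substituents are one hydrogen, C7, C5 and a carbon that bears two methyl groups and an amino group. C5 is the CH of a vinyl group, with a double bond to a second terminal methylene and a single bond to N4. The two charges therefore sit on adjacent atoms of one molecule. In the step the N4-C5 bond breaks and the C7-C5 bond forms, and the vinyl group passes from N4 to C7. New in the product `C=[C:7]([CH:5]=C)[NH:4]C(C)(C)N` is the C7-C5 bond, which joins the two alkene units into a diene; C7 now bears the methylene, C5 and N4, and both C7 and N4 are uncharged.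

Electronic energies in the gas phase, barriers from the minimum at the reactant end of the path; both levels on geometries from B3LYP-D3(BJ)/def2-SVP. Between B3LYP-D3(BJ)/def2-SVP and ωB97M-V/def2-TZVP this step's barrier moves by +4.8 kcal/mol: from 26.4 kcal/mol to 31.2 kcal/mol. For that change the class's median is +0.3 kcal/mol over 155 steps computed alike; eight of ten lie between -5.1 kcal/mol and +6.3 kcal/mol; this step lies inside that span. The class's median move is small, +0.3 kcal/mol, so it is the allowance that counts; take the barrier at B3LYP-D3(BJ)/def2-SVP of a next step computed alike and add the median of its class; the barrier at ωB97M-V/def2-TZVP should lie within 6.0 kcal/mol of that: in the class itself that held for eight of ten or more of the steps. For this step the sum of 26.4 kcal/mol and the median is 26.7 kcal/mol; the barrier at ωB97M-V/def2-TZVP is 31.2 kcal/mol, 4.5 kcal/mol away, within the allowance; without the median the distance is 4.8 kcal/mol. The 155 steps counted include this step.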